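Which groups sit on or next to the reacting atoms of `C=CC[N:2]=[N+:1]=[N-:8].CN(C)[CH:6]=[CH2:9]>>C=CC[N:2]1[N:1]=[N:8][C@H:6](N(C)C)[CH2:9]1`? The azide is a chain of three nitrogens. N2 at one end carries an allyl group, N1 in the middle bears a positive formal charge, and N8 at the other end bears a negative formal charge and has no further substituent. In the alkene, C6 carries a dimethylamino group and one hydrogen, and C9 is a methylene end with two hydrogens.

The step drawn here, read from left to right, is a 1,3-dipolar cycloaddition of an azide to an alkene.

What is the product? The two molecules of the left side become one, `C=CC[N:2]1[CH2:9][C@@H:6](N(C)C)[N:8]=[N:1]1`, which contains a ring of five atoms: N2, N1, N8, C6 and C9.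

Which bonds are new? N2-C9 forms and N8-C6 forms, and each joins an end of the azide chain to a carbon of the alkene.

Which bonds are gone? No pair of bonded atoms comes apart. N2-N1 drops to a single bond, and C9-C6 drops to a single bond.

What becomes of the formal charges? Neither N1 nor N8 bears one in the product.

What does the product show at the substituted atoms? N2 has three single bonds, to N1, C9 and the allyl group. C6 is a stereocentre, drawn as one configuration, with N8, C9, the dimethylamino group and its hydrogen around it.

The energies are electronic, in the gas phase; each reaction energy is taken between the separate, relaxed molecules of the two sides; only the level of the energy changes: the geometries are those of B3LYP-D3(BJ)/def2-SVP.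

From M06-2X/def2-TZVP to ωB97M-V/def2-TZVP this step's reaction energy goes from -24.9 kcal/mol to -28.2 kcal/mol: a shift of -3.3 kcal/mol.

For this class (636 counted steps), the median shift is -3.4 kcal/mol and eight of ten fall between -4.0 kcal/mol and -2.8 kcal/mol; this step is among those counted and lies inside that span.

As to a further step of the class, the reaction energy at ωB97M-V/def2-TZVP is estimated as the one at M06-2X/def2-TZVP less 3.4 kcal/mol; the margin is 0.6 kcal/mol, that span's farthest reach from its median; the margin tells how well the one level can stand in for the other in this class, not how accurate either is.

Worked on this step, -24.9 kcal/mol less 3.4 kcal/mol makes -28.3 kcal/mol; the value computed at ωB97M-V/def2-TZVP is -28.2 kcal/mol, 0.1 kcal/mol away, inside the margin.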